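`C[C:2](=[O:7])[CH:9]=[C:3]=[O:1].FC(F)(F)[C:6]#[CH:5]>>C[c:2]1[o:7][c:6](C(F)(F)F)[cH:5][c:3](=[O:1])[cH:9]1`

`C[C:2](=[O:7])[CH:9]=[C:3]=[O:1].C[Si](C)(C)[C:6]#[CH:5]>>C[Si](C)(C)[c:6]1[o:7][c:2](C)[cH:9][c:3](=[O:1])[cH:5]1`

As drawn, from left to right, either reaction is a [4+2] cycloaddition of an alpha-oxoketene with an alkyne to a 4H-pyran-4-one.

The single change between the two structures is the group on the alkyne carbon C6: the trifluoromethyl member carries a trifluoromethyl group there, the trimethylsilyl member a trimethylsilyl group. The ketene partner is the same molecule in both: a methyl ketone carbon C2 with its oxygen O7, joined through the methine carbon C9 to the ketene carbon C3, which is double-bonded to O1. Each alkyne is terminal, with hydrogen on C5. In both reactions two bonds form, O7-C6 and C3-C5, and nothing is drawn as breaking. The remaining changes in the drawing are changes of bond order: C2-C9 rises to a double bond, O7-C2 drops to a single bond, C9-C3 drops to a single bond, and the triple bond C6-C5 becomes a double bond. The varied group stands directly on a reacting atom: C6 gains the new bond to O7. Each product is a six-membered ring with one oxygen in it. Going round, the ring reads O7, C2, C9, C3, C5, C6, with the methyl group on C2, O1 on C3 as the carbonyl oxygen, and the varied group on C6.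

Electronic energy and the level B3LYP-D3(BJ)/def2-SVP hold for every barrier here; gaps of 1.0 kcal/mol or less are left uncalled; each structure is the one optimised in the gas phase, and the solvent model is laid on it by a single point; a barrier means, for both members, the height above the separated molecules.

In the gas phase the barrier is 14.7 kcal/mol for the trifluoromethyl member and 11.1 kcal/mol for the trimethylsilyl member, a gap of 3.6 kcal/mol with the trimethylsilyl member as the lower.

In a conductor-like polarizable continuum model of acetonitrile one finds a barrier of 17.4 kcal/mol for the trifluoromethyl member and of 14.8 kcal/mol for the trimethylsilyl member: the two lie 2.6 kcal/mol apart, and the trimethylsilyl member has the lower barrier.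

Set against the gas phase, the conductor-like model of acetonitrile moves the trifluoromethyl member's barrier by +2.7 kcal/mol and the trimethylsilyl member's by +3.7 kcal/mol: the gap (the trimethylsilyl member's barrier less the trifluoromethyl member's) goes from -3.6 kcal/mol to -2.6 kcal/mol and so moves by 1.0 kcal/mol.

Taking the counted pairs of the class together, 299 pairs of 216 reactions, the same change of medium moves a barrier by 2.6 kcal/mol in the median and a pair's gap by 0.4 kcal/mol, sizes without sign; eight of ten gaps move by 0.7 kcal/mol or less; the order that is called in the gas phase, in 196 pairs, stands in the conductor-like model of acetonitrile in 170, is turned round in 2 and is too close to call in 24; this pair is one of those counted.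

As for a further pair of this class, what the gap is in the gas phase serves as the estimate in the conductor-like model of acetonitrile, and 0.7 kcal/mol is what eight of ten keep within; against a gap's 0.4 kcal/mol, a barrier's own median move is 2.6 kcal/mol: twice as much or more; the 0.7 kcal/mol comes from the spread of the gaps' moves and holds nothing of the error of the continuum model.

With 1.0 kcal/mol, the move of this pair's gap lies beyond the 0.7 kcal/mol that eight of ten keep; the pair's order holds: the trimethylsilyl member has the lower barrier in the gas phase and in the conductor-like model of acetonitrile.

How often such an estimate holds was counted on some computed cases of the class; for further cases it may hold less often.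

On the same geometries the more reliable ωB97M-V/def2-TZVP gives gas-phase barriers of 22.7 kcal/mol for the trifluoromethyl member and 20.5 kcal/mol for the trimethylsilyl member.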